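How close can a forecast made from the structures alone come to the calculated transition state of this reaction?

Begin with what the forecaster could see, and what stayed hidden from it. It could see the drawn reaction, `C/[CH:7]=[CH:2]/[CH:4]=[CH2:1].CO/[CH:6]=[CH:8]/C=O>>CO[C@@H:6]1[CH2:1][CH:4]=[CH:2][C@@H:7](C)[C@H:8]1C=O`, and it was told which bonds change. Every number from the calculation stayed out of its sight. As drawn, from left to right, this step is a Diels-Alder reaction. Partner A is `[CH2:1]=[CH:4]/[CH:2]=[CH:7]/C`, which bears C1, C2, C4 and C7, and partner B is `CO/[CH:6]=[CH:8]/C=O`, which bears C6 and C8.

Now read the drawing itself. C7 bears a methyl group and C1 is a methylene end. C6 bears a methoxy group and C8 bears a formyl group. C1-C6 and C7-C8 form, so a six-membered ring closes. In the drawn product C4-C2 rises to a double bond, while C1-C4, C2-C7 and C6-C8 each drop to a single bond.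

Next, follow the reasoning that went beyond the drawing. The forecaster reasoned that the formyl group on C8 should withdraw electrons and polarize the alkene. It reasoned that the methoxy group should place the electrophilic character on C6. The forecaster argued that the methyl group on C7 should put the strongest nucleophilic character on the remote end, C1. It concluded that C1 should reach C6 as the natural electronic match. The forecaster expected C7-C8 to stay stretched, since that bond would join the two substituted carbons.

For the height of the barrier, the forecaster reasoned from a parent pair without the methyl and methoxy groups. It thought the methyl group should lower the parent barrier slightly. It thought the methoxy group should blunt the electrophilicity of partner B, and it expected the meeting of two substituted carbons at C7-C8 to add to the cost. The forecaster judged that both forming bonds should still be long beside a finished bond, so it expected an early transition state.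

Now turn to the calculation, and take one question at a time. What are the lengths of the two new bonds in the finished ring? The product has C1-C6 at 1.54 Å at the product end of the path and C7-C8 at 1.55 Å. How far apart do the same carbons stand at the top of the path? The saddle point has C1-C6 at 2.03 Å at the transition state. The forecast of 2.15 Å for C1-C6 was 0.12 Å too long, which counts as a hit. For the other new bond, the optimised structure shows C7-C8 at 2.44 Å. The forecast of 2.50 Å for C7-C8 was 0.06 Å too long, which counts as a hit.

Distances are one way to look at the saddle point, and bond orders are another. Next come the bond orders, and the charges are IAO charges and the bond orders are of Wiberg's kind, in the IAO basis, at B3LYP-D3(BJ)/def2-SVP. The forming bonds show C1-C6 with a bond order of 0.49 at the transition state and C7-C8 with a bond order of 0.26. C1-C6 stands at 50% of its change in bond order, and C7-C8 stands at 27% of its change in bond order. At the transition state, C1-C6 is further along than C7-C8. The two forming bonds have made 38% of their change in bond order on average at the transition state. The calculation assigns a synchronicity of 0.70 at the transition state. Inside partner A, the same point has C4-C2 with a bond order of 1.40 at the transition state, C1-C4 with a bond order of 1.40 and C2-C7 with a bond order of 1.49. Inside partner B, it has C6-C8 with a bond order of 1.31. The path has a single stage. As to the character of the saddle point, the blind forecast that the transition state would be early holds: this is an early transition state.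

That leaves the energies, so we need to fix what they mean. Unless something else is named, an energy here is an electronic energy at ωB97M-V/def2-TZVP on geometries from B3LYP-D3(BJ)/def2-SVP in the gas phase and a barrier is counted from the separated molecules. How are the frontier orbitals of the two partners placed? The gap from the HOMO of partner B to the LUMO of partner A at B3LYP-D3(BJ)/def2-SVP, 5.9 eV, is larger than the gap from the HOMO of partner A to the LUMO of partner B at B3LYP-D3(BJ)/def2-SVP, 4.8 eV. What does it cost each partner to take its shape at the saddle point? The electronic distortion energy of partner A at B3LYP-D3(BJ)/def2-SVP in the gas phase, 22.2 kcal/mol, is larger than that of partner B, 17.8 kcal/mol. Once in those shapes, the two partners meet with an electronic interaction energy of -23.7 kcal/mol between the two distorted partners at the transition state at B3LYP-D3(BJ)/def2-SVP in the gas phase. The 22.2 kcal/mol of electronic energy to distort partner A, the 17.8 kcal/mol of electronic energy to distort partner B and the electronic interaction energy of -23.7 kcal/mol between them add up to the barrier of 16.3 kcal/mol in electronic energy above the separated molecules at B3LYP-D3(BJ)/def2-SVP in the gas phase. Over the whole step, the calculation arrives at a reaction energy that comes to -34.3 kcal/mol between the separate, relaxed molecules of the two sides, in electronic energy at ωB97M-V/def2-TZVP//B3LYP-D3(BJ)/def2-SVP in the gas phase.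

One figure remains, the height of the pass itself. The climb from the separated partners comes out as a 22.5 kcal/mol barrier above the separated molecules, in electronic energy at ωB97M-V/def2-TZVP//B3LYP-D3(BJ)/def2-SVP in the gas phase. The blind forecast of 20.5 kcal/mol for the barrier in electronic energy above the separated molecules at ωB97M-V/def2-TZVP//B3LYP-D3(BJ)/def2-SVP in the gas phase was 2.0 kcal/mol too low, which counts as a hit.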